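Given `C=C/[CH:4]=[N+:3](\C)[CH2-:2].C/[CH:6]=[CH:8]\C(F)(F)F>>C=C[C@@H:4]1[N:3](C)[CH2:2][C@H:6](C)[C@@H:8]1C(F)(F)F`, what do the barrier and the transition state do when the vinyl group on C4 is exchanged for an acetyl group? In the vinyl ylide `C=C/[CH:4]=[N+:3](\C)[CH2-:2]`, C4 carries the vinyl group, N3 carries a methyl group and links C4 to C2, and C2 is a methylene end. The alkene `C/[CH:6]=[CH:8]\C(F)(F)F` has a methyl group on C6 and a trifluoromethyl group on C8. Two bonds form, C4-C8 and C2-C6, and they close a five-membered ring. The acetyl member starts from `CC(=O)/[CH:4]=[N+:3](\C)[CH2-:2]` and meets the same alkene. The group that varies sits directly on C4, an atom that gains a bond in the step.

The forecaster reasoned that the alkene was only weakly activated and that the step would rely on a high-lying, electron-rich ylide. It reasoned that the group on C4 would decide how electron-rich the ylide was. It expected the acetyl group to drain charge from the dipole and to leave it less willing to give up density to the alkene. The vinyl group was thought to be a much weaker acceptor that would leave the donor character of the ylide largely intact. The forecaster expected the vinyl ylide to reach a clearly lower electronic barrier. The forecaster judged that the similar size of the two dipoles and the identical alkene would limit the gap.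

Here the level is ωB97M-V/def2-TZVP//B3LYP-D3(BJ)/def2-SVP in the gas phase, energies are told in electronic energy and a barrier is measured from the separated molecules, save where something else is named. The blind forecast that the vinyl member would have the lower barrier holds: the barrier in electronic energy above the separated molecules at ωB97M-V/def2-TZVP//B3LYP-D3(BJ)/def2-SVP in the gas phase for the acetyl member, 2.2 kcal/mol, is higher than that for the vinyl member, -3.2 kcal/mol. As for the size of the gap, the blind forecast of 2.0 kcal/mol for the gap by which the vinyl member would lie below the other, both barriers taken in electronic energy above the separated molecules at ωB97M-V/def2-TZVP//B3LYP-D3(BJ)/def2-SVP in the gas phase, came out 3.4 kcal/mol too small. In the calculation, the barrier in electronic energy above the separated molecules at ωB97M-V/def2-TZVP//B3LYP-D3(BJ)/def2-SVP in the gas phase of the vinyl member lies 5.4 kcal/mol below that of the acetyl member.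

Now the transition states themselves. By bond order is meant the Wiberg bond order in the IAO basis, by charge the IAO charge, at B3LYP-D3(BJ)/def2-SVP. The vinyl member's transition state is endo; that of the acetyl member is endo and s-cis. The transition state is early in both members.

The varied group stands on C4. The bond to ask about next is C4-C8, which forms at that atom. C4-C8 at the transition state of the acetyl member, 2.55 Å, is shorter than that bond at the transition state of the vinyl member, 2.66 Å. The other new bond, C2-C6, forms at the methylene end of the dipole. C2-C6 at the transition state of the acetyl member, 2.25 Å, is shorter than that bond at the transition state of the vinyl member, 2.37 Å.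

Now each member on its own. C2-C6 at the transition state of the acetyl member, 2.25 Å, is shorter than C4-C8, 2.55 Å, and C2-C6 at the transition state of the vinyl member, 2.37 Å, is shorter than C4-C8, 2.66 Å.

The two carbon ends of the dipole come next. The charge on C4 at the transition state of the vinyl member, -0.11 e, is more positive than that at the transition state of the acetyl member, -0.17 e, and the charge on C2 at the transition state of the acetyl member, -0.21 e, is more positive than that at the transition state of the vinyl member, -0.28 e. Over on the alkene, the two members are about the same in the charge on C8 and the charge on C6, all at the transition state.

For the step as a whole, the calculation has it that the reaction energy in electronic energy between the separate, relaxed molecules of the two sides at ωB97M-V/def2-TZVP//B3LYP-D3(BJ)/def2-SVP in the gas phase for the acetyl member, -59.6 kcal/mol, is higher than that for the vinyl member, -68.1 kcal/mol.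

Does the C4-C8 distance at the transition state go along with the barrier here?

In this pair the lower barrier in electronic energy above the separated molecules at ωB97M-V/def2-TZVP//B3LYP-D3(BJ)/def2-SVP in the gas phase goes with the longer C4-C8 distance at the transition state.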